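When a triple bond meets a boron-chlorine bond, which of the two new bonds has come further at the transition state, the one to boron or the one to chlorine? The reaction as drawn is `Fc1cccc(C[C:9]#[CH:2])c1.C[B:6](Cl)[Cl:3]>>C[B:6](Cl)/[C:9](Cc1cccc(F)c1)=[CH:2]\[Cl:3]`. The step drawn here, read from left to right, is a haloboration of an alkyne, boron and the halogen adding to one side over four centres. Partner A is `[CH:2]#[C:9]Cc1cccc(F)c1`, which bears C2 and C9, and partner B is `C[B:6](Cl)[Cl:3]`, which bears Cl3 and B6.

In partner A, C9 and C2 are the two carbons of the triple bond: C9 carries the methylene group that links it to the fluorinated benzene ring, and C2 carries a hydrogen at the end of the chain. In partner B, B6 carries a methyl group and two chlorines, one of which is Cl3. Two bonds form, C9-B6 and C2-Cl3, and one breaks, B6-Cl3. The product has a double bond between C9 and C2, and its boron keeps the methyl group and one chlorine. Three questions are open: how far each bond has moved at the saddle point, which partner gives up electrons, and how high the barrier is.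

The optimised saddle point has C9-B6 at 1.70 Å and C2-Cl3 at 2.39 Å and B6-Cl3 at 1.97 Å at the transition state and shows a single imaginary frequency of 274i cm-1. Which bond carries that motion? C2-Cl3 makes up 64% of the stretching of the three forming and breaking bonds in the imaginary mode. How far has each bond travelled? The bond orders are of Wiberg's kind, in the IAO basis and the charges are IAO charges, at B3LYP-D3(BJ)/def2-SVP. C9-B6 has covered 61% of the way to its product bond order at the transition state, C2-Cl3 has covered 27% of the way to its product bond order, and B6-Cl3 has covered 38% of the way to its product bond order. At the transition state, C9-B6 is further along than C2-Cl3. The three forming and breaking bonds have made 42% of their change in bond order on average at the transition state, and the saddle point is central.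

The frontier orbitals of the two partners offer two routes for electrons, and the gap from the HOMO of partner A to the LUMO of partner B at B3LYP-D3(BJ)/def2-SVP, 5.7 eV, is smaller than the gap from the HOMO of partner B to the LUMO of partner A at B3LYP-D3(BJ)/def2-SVP, 7.8 eV. In the calculation, partner A has given up 0.28 e of charge at the transition state, and partner B has taken up 0.28 e of charge at the transition state. At the end of the triple bond, the path runs from C2 with a charge of -0.23 e at the reactant end of the path to C2 with a charge of 0.01 e at the transition state.

How high is the climb, and where does the step end? The setting, unless another is named: electronic energy, ωB97M-V/def2-TZVP//B3LYP-D3(BJ)/def2-SVP, the gas phase, with a barrier measured from the complex of the two partners. The calculation gives a 22.9 kcal/mol barrier in electronic energy above the complex of the two partners at ωB97M-V/def2-TZVP//B3LYP-D3(BJ)/def2-SVP in the gas phase. The computed profile closes with a reaction energy of -8.5 kcal/mol in electronic energy between the minima at the two ends of the path at ωB97M-V/def2-TZVP//B3LYP-D3(BJ)/def2-SVP in the gas phase.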